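`C[N:3]([CH2:4][CH:7]=[CH2:9])[C:1](CC#N)=[CH2:6]>>C/[N:3]=[C:1](/CC#N)[CH2:6][CH2:9][CH:7]=[CH2:4]`

`COC(OC)[C:1]([N:3](C)[CH2:4][CH:7]=[CH2:9])=[CH2:6]>>COC(OC)/[C:1](=[N:3]/C)[CH2:6][CH2:9][CH:7]=[CH2:4]`

Taken from left to right as drawn, the one reaction is a Claisen-type [3,3]-sigmatropic rearrangement of an allyl vinyl or allyl aryl ether, sulfide or amine and so is the other.

In both the cyanomethyl member and the dimethoxymethyl member, every bond that changes lies in the same chain of six atoms: C6, C1, N3, C4, C7 and C9. On the left-hand side of each reaction stands a tertiary amine, with N3 bonded to a methyl group, to the allyl carbon C4 and to the vinyl carbon C1. On the right-hand side stands an imine, with N3 still carrying the methyl group and C1 carrying a chain of four carbons, C6, C9, C7 and C4, that ends in an alkene. C6-C9 is a new bond on the right-hand side, and N3-C4 is lost. C1-N3 rises to a double bond, and C4-C7 rises to a double bond. C6-C1 drops to a single bond, and C7-C9 drops to a single bond. The one group that differs stands on C1, an atom whose bonds change, on both sides of each reaction. In the cyanomethyl member, C1 holds a methylene carbon that carries a cyano group. In the dimethoxymethyl member, C1 holds a carbon that carries two methoxy groups.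

A difference of 1.0 kcal/mol or less is too close to call; above that, the lower reaction energy is the more negative or less positive one; the same structures, those optimised at B3LYP-D3(BJ)/def2-SVP, are used at both levels; either member's reaction energy is a difference between the reactant and the product, each at its lowest located minimum: right-hand side less left-hand side; only the level changes; the reaction energies stay electronic and in the gas phase. The reaction energies at M06-2X/def2-TZVP are -6.9 kcal/mol (the cyanomethyl member) and -5.5 kcal/mol (the dimethoxymethyl member); the difference comes to 1.4 kcal/mol, and the lower value belongs to the cyanomethyl member. For the reaction energy at ωB97M-V/def2-TZVP the calculation returns -8.2 kcal/mol for the cyanomethyl member and -7.4 kcal/mol for the dimethoxymethyl member: a difference of 0.8 kcal/mol, too close to call. The difference, the dimethoxymethyl member's reaction energy less the cyanomethyl member's, is itself a reaction energy: that of a formal exchange, the dimethoxymethyl member's reaction run forwards and the cyanomethyl member's run backwards. On going from M06-2X/def2-TZVP to ωB97M-V/def2-TZVP the reaction energy of the cyanomethyl member shifts by -1.3 kcal/mol, the one of the dimethoxymethyl member by -1.9 kcal/mol; the difference between the two changes by 0.6 kcal/mol, from +1.4 kcal/mol to +0.8 kcal/mol. In this class, where 1,459 pairs of 1,490 reactions are counted, by size, reaction energies shift by 2.6 kcal/mol in the median and differences change by 0.3 kcal/mol; eight in ten differences change by no more than 0.5 kcal/mol; ranking is possible at M06-2X/def2-TZVP for 1,037 pairs: at ωB97M-V/def2-TZVP the ranking comes out the same in 982, opposite in none, too close to call in 55; this pair is part of that count. For a pair of the class that was not counted, take the difference as it stands at M06-2X/def2-TZVP and use that value at ωB97M-V/def2-TZVP: eight pairs out of ten stay within 0.5 kcal/mol; in 982 of the 1,037 ranked pairs the lower member stays the same; single reaction energies are shifted at least twice as much, 2.6 kcal/mol against 0.3 kcal/mol in the median; the accuracy of either level is not what these counts test. This pair's own difference changes by 0.6 kcal/mol between the two settings, outside the rule's 0.5 kcal/mol; and a ranking is possible at M06-2X/def2-TZVP (the cyanomethyl member lower) but not at ωB97M-V/def2-TZVP.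

How often such an estimate holds was counted on some computed cases of the class; for further cases it may hold less often.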